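This case starts at the reactant end of the path, with two molecules: the carbonyl oxide `[O-][O+]=C(C(F)(F)F)C(F)(F)F` and the alcohol `CCO`. With labels on the reacting atoms, the step reads `FC(F)(F)[C:1](C(F)(F)F)=[O+:2][O-:7].CC[OH:8]>>CC[O:8][C:1](C(F)(F)F)(C(F)(F)F)[O:2][OH:7]`. The step drawn here, read from left to right, is an addition of the O-H bond of a single water or alcohol molecule across a carbonyl oxide, computed in the gas phase.

The structures already say a good deal. In the carbonyl oxide, C1 carries two trifluoromethyl groups and a double bond to O2. O2 bears a positive formal charge and is joined to O7, which bears a negative one. In the alcohol, O8 carries an ethyl group and H8. In the product as drawn, `CC[O:8][C:1]([O:2][OH:7])(C(F)(F)F)C(F)(F)F`, C1 has four single bonds: to O8, to O2 and to the carbons of the two trifluoromethyl groups. The former H8 now stands on O7, and the formal charges are gone. Reading one side against the other, C1-O8 forms, O7-H8 forms and O8-H8 breaks. C1-O2 drops to a single bond. The drawing leaves open how high the barrier is, where the transition state lies, and how the two bonds to H8 are timed against each other.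

Two conventions apply to the account of the path. What follows is electronic energy at B3LYP-D3(BJ)/def2-SVP in the gas phase, with each barrier counted from the complex of the two partners, wherever nothing else is named. In addition, the bond orders are of Wiberg's kind, in the IAO basis.

The distances to look at are those from O8 to C1 and from H8 to O7 and to O8. In the calculation, 1% of the way along the stretch of the path in which the bonds change, the electronic energy at B3LYP-D3(BJ)/def2-SVP in the gas phase lies 0.5 kcal/mol above the complex of the two partners; C1-O8 measures 2.28 Å (bond order 0.15), O7-H8 measures 2.02 Å (0.06), O8-H8 measures 0.98 Å (0.80).

How high is the barrier on this path? The calculation finds a barrier that comes to 1.2 kcal/mol above the complex of the two partners, in electronic energy at B3LYP-D3(BJ)/def2-SVP in the gas phase. Beside it stands a barrier that comes to 0.7 kcal/mol above the complex of the two partners, in electronic energy at ωB97M-V/def2-TZVP//B3LYP-D3(BJ)/def2-SVP in the gas phase.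

Where on the path does the transition state lie? The transition state comes at 28% of the stretch of the path in which the bonds change.

Do O7-H8 and O8-H8 change together, or one after the other? Along the path O7-H8 and O8-H8 change together.

And where does each of C1-O8, O7-H8 and O8-H8 reach the middle of its change? C1-O8 has made half of its change by 49% of the stretch of the path in which the bonds change; O7-H8 has made half of its change by 50% of that stretch; O8-H8 has made half of its change by 51% of that stretch.

How do O7-H8 and O8-H8 stand against each other at the transition state itself? O7-H8 and O8-H8 are about equally far along at the transition state.

The bonds to read are again C1-O8, O7-H8 and O8-H8. On the computed path, 96% of the way along the stretch of the path in which the bonds change, the electronic energy at B3LYP-D3(BJ)/def2-SVP in the gas phase lies 40.1 kcal/mol below the complex of the two partners; C1-O8 measures 1.42 Å (bond order 0.97), O7-H8 measures 0.98 Å (0.79), O8-H8 measures 1.84 Å (0.06). The path goes on beyond the point at 96% of that stretch: the energy there is still 6.9 kcal/mol above the minimum at the product end of the path. The step as drawn has a reaction energy of -47.0 kcal/mol between the minima at the two ends of the path, in electronic energy at B3LYP-D3(BJ)/def2-SVP in the gas phase.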